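I begin with the organic partner, an aryl bromide built on a chroman frame, and I ask where it is bound. Here is the step: `CC1(C)Oc2c[c:5]([Br:3])c(Cl)cc2[C@@H](Nc2noc3ccc(Cl)cc23)[C@@H]1O.[Cu:6]<-1([N:2]2CCCC2=[O:1])<-[NH](C)CC[NH:4]1C>>[Cu:6]<-1(<-[NH:4](C)CC[NH]1C)([Br:3])([N:2]1C(CCC1)=[O:1])[c:5]1c(cc2[C@H]([C@@H](C(Oc2c1)(C)C)O)Nc1c2c(ccc(Cl)c2)on1)Cl`. Br3 sits on ring carbon C5, and the ring carbon next door carries chlorine. The aryl halide is not yet bound to Cu6 at the start, and its approach is part of the climb. The two molecules make up one complex at the start. The origin of the coordinates and energies is OrbMol v2, which is a neural network potential. I look over the rest of the partner. The aryl ring is fused to a six-membered ring holding oxygen. That ring carries a hydroxyl group, geminal methyl groups and an amine linked to a chlorobenzisoxazole.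

Now I turn to the metal. At the start Cu6 holds dimethylethylenediamine and a deprotonated pyrrolidinone. In the drawing an arrow marks a bond for which the ligand gives both electrons. N2 is the ring nitrogen of the pyrrolidinone, and O1 is its carbonyl oxygen. Each nitrogen of the diamine carries a methyl group, and H4 sits on one of them. I keep my eye on C5, Br3 and Cu6. As drawn, Cu6-C5 and Cu6-Br3 form, and C5-Br3 breaks. The step is an oxidative addition of an aryl halide to a neutral copper complex.

The drawing leaves things open, and I write them down. What spin state do I take? How far has C5-Br3 stretched at the saddle? How much of the new bonds exists by then? Does N2 stay on Cu6? What angle does Cu6 make with C5 and Br3? Does H4 stay near O1? What does the climb cost, and where does the step end?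

I settle the spin first. The complex was taken as a singlet at all three points. Then I read the geometry. C5-Br3 passes from 1.89 Å through 2.17 Å at the saddle point to 2.74 Å. At the saddle point Cu6-C5 is 2.05 Å, in the second minimum 1.90 Å. Cu6-Br3 is 2.39 Å at the saddle point and 2.32 Å in the second minimum. Cu6-N2 is 1.97 Å at the saddle and 1.95 Å in the second minimum. I turn to the shape around the metal. At the saddle point the angle C5-Cu6-Br3 is 58°, in the second minimum 80°. At the saddle point the angle N2-Cu6-C5 is 98°, in the second minimum 89°. One contact between the ligands remains. H4···O1 goes from 1.9 Å through 1.8 Å at the saddle point to 1.7 Å.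

Now I take the energies. OrbMol v2 imitates ωB97M-V/def2-TZVPD; a small network trained at that level on similar steps corrected the electronic energies. Zero-point energy is left out of the electronic energies. Counting starts at the first minimum, with gas-phase electronic energy. The path crosses a saddle point 14.4 kcal/mol above the start. The barrier is counted from a single arrangement and conformer of the partners, and a lower one may exist. Counted from the start, the final form is 10.1 kcal/mol higher. That leaves 4.3 kcal/mol for the reverse step. This is one step of the cycle, from a complex treated as formed. One nitrogen of the chelating ligand is held only loosely by copper once this step has ended.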